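`C[C:6](=C\N)/[C:7](=[N:2]/N)[NH2:8]`

A: Two bonds carry the step. C6-N2 forms and C7-C6 breaks. In the reactant `C[C:6](=C\N)/[C:7](=[N:2]/N)[NH2:8]` the carbon C6 is bonded to C7, and C7 holds N2 by a double bond and the amino nitrogen N8 by a single one.

B: And the result?

A: The product is `C/[C:6](=C\N)[N:2](N)[C-:7]=[NH2+:8]`. Its C7 is drawn with a negative formal charge, and N8 with a positive one.

B: What happens to the other bonds at C7?

A: As drawn, C7-N2 drops to a single bond and C7-N8 rises to a double bond.

B: Which atoms close the ring at the saddle point?

A: C6, C7 and N2 form a three-membered ring of reacting atoms there. N8 lies outside it, and so does the changing bond C7-N8.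

B: Where do the geometries come from?

A: The saddle point and the minima on both sides of it were optimised at B3LYP-D3(BJ)/def2-SVP. Every other level is a single point on those geometries.

B: Then the open questions. How high is the barrier at the geometry's own level? What does each of the other levels make of it? How endothermic is the step at each?

A: The convention comes before any number: energies are given in electronic energy at B3LYP-D3(BJ)/def2-SVP in the gas phase, unless something else is named, and a barrier is counted from the minimum at the reactant end of the path. For the climb itself, on the geometries optimised at B3LYP-D3(BJ)/def2-SVP, the saddle point's and those of the minima on both sides, the barrier in electronic energy above the minimum at the reactant end of the path in the gas phase comes to 75.2 kcal/mol at B3LYP-D3(BJ)/def2-SVP, 75.3 kcal/mol at B3LYP/def2-SVP, 74.5 kcal/mol at M06-2X/def2-TZVP and 75.9 kcal/mol at ωB97M-V/def2-TZVP.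

B: Now the reaction energies, in the same order of levels.

A: The geometry's own level yields a reaction energy of 35.5 kcal/mol in electronic energy between the minima at the two ends of the path at B3LYP-D3(BJ)/def2-SVP in the gas phase. With the dispersion term left out, the computed value is a reaction energy of 35.3 kcal/mol in electronic energy between the minima at the two ends of the path at B3LYP/def2-SVP//B3LYP-D3(BJ)/def2-SVP in the gas phase. Next stands a reaction energy of 35.4 kcal/mol in electronic energy between the minima at the two ends of the path at M06-2X/def2-TZVP//B3LYP-D3(BJ)/def2-SVP in the gas phase. The fourth level returns a reaction energy of 34.5 kcal/mol in electronic energy between the minima at the two ends of the path at ωB97M-V/def2-TZVP//B3LYP-D3(BJ)/def2-SVP in the gas phase.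

B: What does the dispersion term do to the barrier?

A: At B3LYP-D3(BJ)/def2-SVP, in electronic energy, the D3(BJ) dispersion term moves the barrier, counted from the minimum at the reactant end of the path, by 0.1 kcal/mol, which counts as about the same.

B: And the shifts against the geometry's own level?

A: In electronic energy in the gas phase, the change from B3LYP-D3(BJ)/def2-SVP to M06-2X/def2-TZVP//B3LYP-D3(BJ)/def2-SVP moves the barrier, counted from the minimum at the reactant end of the path, by 0.6 kcal/mol, which counts as about the same. For the remaining level, in electronic energy in the gas phase, the change from B3LYP-D3(BJ)/def2-SVP to ωB97M-V/def2-TZVP//B3LYP-D3(BJ)/def2-SVP moves the barrier, counted from the minimum at the reactant end of the path, by 0.7 kcal/mol, which counts as about the same.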